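In `[CH2:2]=[CH:5][C@@H:7](C(OC)OC)[N+:8](C)(C)[O-:1]`, C7 carries the dimethoxymethyl group, a vinyl group made of C5 and C2, and the positively charged nitrogen N8. That nitrogen also bears two methyl groups and the negatively charged oxygen O1. C2, the terminal carbon of the vinyl group, bears only hydrogens.

Which bonds change? The reaction as drawn is `COC(OC)[C@H:7]([CH:5]=[CH2:2])[N+:8](C)(C)[O-:1]>>COC(OC)/[CH:7]=[CH:5]\[CH2:2][O:1][N:8](C)C`. C2-O1 forms and C7-N8 breaks, while C5-C7 rises to a double bond and C2-C5 drops to a single bond. The new double bond is drawn cis. The step drawn here, read from left to right, is a [2,3]-Meisenheimer rearrangement of an allylic amine oxide.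

What would one expect from these structures? The forecaster reasoned that six electrons move through one cyclic transition state. It judged that shift thermally allowed and expected a moderate barrier. The forecaster argued that relief around N8 should lower the barrier as C7-N8 lengthens. For the overall energy, the forecaster reasoned that losing the charge separation between N8 and O1 should be strongly favourable. Trading a carbon-nitrogen bond for a carbon-oxygen bond should add to that, and the cis double bond should reduce it slightly.

How high is the climb? Energies need a convention: unless something else is named, barriers are counted from the reactant at its lowest located minimum and given in electronic energy, in the gas phase, at ωB97M-V/def2-TZVP//B3LYP-D3(BJ)/def2-SVP. The calculation gives a barrier that comes to 26.9 kcal/mol above the reactant at its lowest located minimum, in electronic energy at ωB97M-V/def2-TZVP//B3LYP-D3(BJ)/def2-SVP in the gas phase. The blind forecast of 17.0 kcal/mol for the barrier in electronic energy above the reactant at its lowest located minimum at ωB97M-V/def2-TZVP//B3LYP-D3(BJ)/def2-SVP in the gas phase lies 9.9 kcal/mol under the calculated value.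

What happens to that number when the kind of energy changes? Zero-point energy comes first, with a barrier that comes to 25.5 kcal/mol above the reactant at its lowest located minimum, in electronic energy with zero-point energy at ωB97M-V/def2-TZVP//B3LYP-D3(BJ)/def2-SVP in the gas phase.

The enthalpy of activation is the enthalpy of the saddle point minus that of the reactant, which is the electronic difference plus the vibrational and thermal terms. For this quantity the calculation has a barrier that comes to 25.3 kcal/mol above the reactant at its lowest located minimum, in enthalpy at ωB97M-V/def2-TZVP//B3LYP-D3(BJ)/def2-SVP in the gas phase.

Free energy comes next, with a barrier that comes to 25.7 kcal/mol above the reactant at its lowest located minimum, in free energy (harmonic, 1 atm) at ωB97M-V/def2-TZVP//B3LYP-D3(BJ)/def2-SVP in the gas phase. Treating the low modes differently gives a barrier that comes to 25.6 kcal/mol above the reactant at its lowest located minimum, in free energy (low modes after Grimme, 1 atm) at ωB97M-V/def2-TZVP//B3LYP-D3(BJ)/def2-SVP in the gas phase. The other standard state then brings a barrier that comes to 25.7 kcal/mol above the reactant at its lowest located minimum, in free energy (harmonic, 1 M) at ωB97M-V/def2-TZVP//B3LYP-D3(BJ)/def2-SVP in the gas phase. With both changes, the saddle point stands at a barrier that comes to 25.6 kcal/mol above the reactant at its lowest located minimum, in free energy (low modes after Grimme, 1 M) at ωB97M-V/def2-TZVP//B3LYP-D3(BJ)/def2-SVP in the gas phase.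

From where is the climb counted? All of these start at the reactant at its lowest located minimum. The path has a starting point of its own, and from there the calculation finds a barrier that comes to 22.4 kcal/mol above the minimum at the reactant end of the path, in electronic energy at ωB97M-V/def2-TZVP//B3LYP-D3(BJ)/def2-SVP in the gas phase.

Where does the step lead? The path ends with a reaction energy of -16.8 kcal/mol between the minima at the two ends of the path, in electronic energy at ωB97M-V/def2-TZVP//B3LYP-D3(BJ)/def2-SVP in the gas phase. The geometry level has a reaction energy of -19.2 kcal/mol between the minima at the two ends of the path, in electronic energy at B3LYP-D3(BJ)/def2-SVP in the gas phase. Beside it stands a reaction energy of -12.2 kcal/mol between the reactant and the product, each at its lowest located minimum, in electronic energy at ωB97M-V/def2-TZVP//B3LYP-D3(BJ)/def2-SVP in the gas phase. The blind forecast of -28.0 kcal/mol for the reaction energy in electronic energy between the reactant and the product, each at its lowest located minimum at ωB97M-V/def2-TZVP//B3LYP-D3(BJ)/def2-SVP in the gas phase lies 15.8 kcal/mol under the calculated value.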